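Question: for the step `C[C:1]1=[CH:4][C@@H:9](C)[N:8]=[N:2][CH2:3]1>>C[C:1](/[CH:4]=[CH:9]/C)=[CH2:3].[N:8]#[N:2]`, what number is meant by "the barrier"?

C9-N8 and C3-N2 break, and N2-N8 rises to a triple bond, which sets dinitrogen free. C9-C4 rises to a double bond, C1-C3 rises to a double bond, and C4-C1 drops to a single bond. The reactant as drawn is a six-membered ring. C1 and C9 each carry a methyl group, and both groups stay on the carbon chain of the diene. As drawn, from left to right, this step is a retro-Diels-Alder loss of dinitrogen from a 3,6-dihydropyridazine to a diene.

Three questions stay open. How high is the saddle point between these structures? From which starting point does the count run? How does the number move when the level changes on unchanged geometries?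

What follows is electronic energy at ωB97M-V/def2-TZVP on geometries from B3LYP-D3(BJ)/def2-SVP in the gas phase wherever nothing else is named, with each barrier counted from the reactant at its lowest located minimum. In the calculation, the step has a barrier in electronic energy above the reactant at its lowest located minimum at ωB97M-V/def2-TZVP//B3LYP-D3(BJ)/def2-SVP in the gas phase that comes to 13.3 kcal/mol.

One molecule reacts here, so there are no separated partners and no complex to choose between. A second starting point remains: the structure that the path itself reaches on going down from the saddle point. On that path the calculation finds a barrier in electronic energy above the minimum at the reactant end of the path at ωB97M-V/def2-TZVP//B3LYP-D3(BJ)/def2-SVP in the gas phase that comes to 13.3 kcal/mol.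

The next variable is the level, with the geometries held fixed. Four levels are on hand. The barrier in electronic energy above the reactant at its lowest located minimum in the gas phase, always with the saddle point and the minima on both sides as optimised at B3LYP-D3(BJ)/def2-SVP, comes to 9.8 kcal/mol at B3LYP-D3(BJ)/def2-SVP, 8.2 kcal/mol at B3LYP-D3(BJ)/def2-TZVP, 12.2 kcal/mol at M06-2X/6-311+G(d,p) and 13.3 kcal/mol at ωB97M-V/def2-TZVP.

The level of the geometries serves as the reference for two shifts. Going from B3LYP-D3(BJ)/def2-SVP to B3LYP-D3(BJ)/def2-TZVP//B3LYP-D3(BJ)/def2-SVP, in electronic energy in the gas phase, lowers the barrier, counted from the reactant at its lowest located minimum, by 1.6 kcal/mol. In the second case, going from B3LYP-D3(BJ)/def2-SVP to M06-2X/6-311+G(d,p)//B3LYP-D3(BJ)/def2-SVP, in electronic energy in the gas phase, raises the barrier, counted from the reactant at its lowest located minimum, by 2.3 kcal/mol.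

Last comes the end of the path, where `C=C(C)/C=C/C` and `N#N` are the products. For this end the calculation reports a reaction energy in electronic energy between the minima at the two ends of the path at ωB97M-V/def2-TZVP//B3LYP-D3(BJ)/def2-SVP in the gas phase that comes to -34.8 kcal/mol. Beside it stands a reaction energy in electronic energy between the minima at the two ends of the path at B3LYP-D3(BJ)/def2-SVP in the gas phase that comes to -30.9 kcal/mol.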